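`C[C:6](C#N)=[N+:7]=[N-:3].C[C:4](C)=[N:2]C(F)(F)F`

What sits at the reacting atoms can be read off the drawing: a methyl group and a cyano group on C6 of `C[C:6](C#N)=[N+:7]=[N-:3]`, two methyl groups on C4 of `C[C:4](C)=[N:2]C(F)(F)F`, and a trifluoromethyl group on N2 of that same molecule. The step as drawn is `C[C:6](C#N)=[N+:7]=[N-:3].C[C:4](C)=[N:2]C(F)(F)F>>C[C@@:6]1(C#N)[N:7]=[N:3][N:2](C(F)(F)F)[C:4]1(C)C`. As drawn, from left to right, this step is a 1,3-dipolar cycloaddition of a diazo compound to an imine.

In the diazo compound, C6 is joined by a double bond to N7, and N7 by a double bond to the terminal N3. N7 carries the formal positive charge and N3 the formal negative charge. In the imine, C4 is joined by a double bond to N2. Neither C6 nor C4 bears a hydrogen, and the trifluoromethyl group is the one substituent on N2.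

Two bonds form: C6-C4 joins the two carbon atoms, and N3-N2 joins the terminal nitrogen of the diazo compound to the imine nitrogen. C6-N7 drops to a single bond, and C4-N2 drops to a single bond. N7-N3 is drawn as a double bond on both sides of the arrow.

New in the product is a ring of five members, running through C6, N7, N3, N2 and C4. C6 is now a stereocentre as drawn, bearing its methyl and cyano groups, and C4 bears its two methyl groups. N2 now has three single bonds, and the product carries no formal charge.

Both barriers are electronic energies in the gas phase, counted from the separated molecules, on geometries from B3LYP-D3(BJ)/def2-SVP. This step's barrier is 29.2 kcal/mol at B3LYP/def2-SVP and 18.5 kcal/mol at B3LYP-D3(BJ)/def2-SVP: it moves by -10.7 kcal/mol. Among the 61 steps of its class computed alike the median move is -8.5 kcal/mol; between -10.2 kcal/mol and -6.6 kcal/mol lie eight of ten: this step lies under the lower end of that span. Add the class's median to a barrier at B3LYP/def2-SVP: in eight of ten or more of these steps the sum lay within 1.9 kcal/mol of the barrier at B3LYP-D3(BJ)/def2-SVP; on a next step of the class allow for as much. On this step itself 29.2 kcal/mol with the median added gives 20.7 kcal/mol, 2.2 kcal/mol from the 18.5 kcal/mol at B3LYP-D3(BJ)/def2-SVP: outside that allowance; without the median added the miss is 10.7 kcal/mol; this step is itself among the 61 steps counted.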